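Which bonds change in the step drawn here, and between which atoms? In `COC(OC)[C@@H:4]1[CH2:8][C@@H:10]2[CH:1]=[CH:7][C@H:3]1[CH:6]=[CH:11]2>>COC(OC)[CH:4]=[CH2:8].[cH:10]1[cH:1][cH:7][cH:3][cH:6][cH:11]1`, the dimethoxymethyl group sits on C4, a reacting atom, and its neighbour C8 is a methylene carbon. As drawn, from left to right, this step is a retro-Diels-Alder loss of an alkene from a bicyclooctadiene to an arene. The reactant is a bicyclic diene with bridgehead carbons C10 and C3, each carrying one hydrogen. Three bridges join these bridgeheads: C1 and C7 with a double bond between them, C11 and C6 with a second double bond, and C8 and C4 with a single bond. C4 also carries one hydrogen, and C8 carries two. On the product side stand two separate molecules. One is benzene, whose ring runs through C10, C1, C7, C3, C6 and C11. The other is an open-chain alkene with C8 at its methylene end and the dimethoxymethyl group on C4. Two bonds break: C10-C8 and C3-C4. C4-C8 rises to a double bond. Around the ring, C10-C1, C10-C11, C7-C3 and C3-C6 gain double-bond character, while C1-C7 and C6-C11, each drawn double in the reactant, become ring bonds of benzene. Both levels are run on one set of geometries, from B3LYP-D3(BJ)/def2-SVP; each reaction energy is taken between the separate, relaxed molecules of the two sides; electronic energies in the gas phase are used throughout. This step's reaction energy reads -1.6 kcal/mol at B3LYP-D3(BJ)/def2-SVP and -9.0 kcal/mol at B3LYP-D3(BJ)/def2-TZVP, a shift of -7.4 kcal/mol. In this class, with 149 steps counted, the median shift is -6.1 kcal/mol and eight of ten fall between -6.6 kcal/mol and -5.8 kcal/mol; among those counted, this step lies under that span. With a further step of this class in hand, take 6.1 kcal/mol off the value at B3LYP-D3(BJ)/def2-SVP, and the result estimates its reaction energy at B3LYP-D3(BJ)/def2-TZVP, allowing 0.5 kcal/mol, as far as that span reaches from the median; the margin is on the shift between the two levels alone, not on how accurate either level is. Worked on this step, -1.6 kcal/mol less 6.1 kcal/mol makes -7.7 kcal/mol, where B3LYP-D3(BJ)/def2-TZVP gives -9.0 kcal/mol; the difference, 1.3 kcal/mol, is outside the margin. B3LYP-D3(BJ)/def2-TZVP puts this step's reaction energy too low: on the same geometries ωB97M-V/def2-TZVP gives +2.2 kcal/mol. Whether the step is uphill or downhill therefore depends on the level.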